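`C/[N:9]=[CH:7]/[C:8](C)=[CH:2]/N`

Student: What does it do to the barrier of this ring closure if the hydrogen on C7 is replaced by a methyl group?

Tutor: Let us read the structures as drawn. The hydrogen member is `C/[N:9]=[CH:7]/[C:8](C)=[CH:2]/N>>C[N:9]1[CH:7]=[C:8](C)[CH:2]1N` and the methyl member is `C/[N:9]=[C:7](C)/[C:8](C)=[CH:2]/N>>C[N:9]1[C:7](C)=[C:8](C)[CH:2]1N`. In both reactants N9 carries a methyl group and is doubly bonded to C7. C7 is bonded to C8, which carries a methyl group of its own, and C8 is doubly bonded to C2, which bears the amino group. The bond C2-N9 forms, and the product holds a ring of four atoms. In the drawings C8-C2 drops to a single bond, the bond between C7 and C8 rises to a double bond, and C7-N9 drops to a single bond. The varied group sits on C7. This atom is a neighbour of N9, one of the two atoms that gain the new bond, and it takes part in two of the bonds that change their order.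

What would one say from the structures alone? The forecaster reasoned that the effect of the methyl group should be indirect. It thought that two methyl groups side by side on the ring double bond would press on each other in the product, and that a part of this would be felt at the transition state. The forecaster argued on the other side that the same two groups should disturb the open reactant, and that the methyl member would therefore give up less on folding. It reasoned as well that the methyl group would donate weakly into the developing double bond between C7 and C8. The forecaster judged the second set of influences to weigh slightly heavier, and it expected the methyl member to have the lower barrier by a narrow margin.

Before any energy, the convention: unless something else is named, an energy here is an electronic energy at B3LYP-D3/TZVP in the gas phase, and a barrier is counted from the reactant as the data set optimised it on its own. The energies are the RGD1 data set's own, at B3LYP-D3/TZVP; the set assigned each saddle point to its reaction with a trained classifier and reports no path followed from any of them at a DFT level; bond orders and charges are ours, at B3LYP-D3(BJ)/def2-SVP on the data set's geometries. On which member it is: the blind forecast that the methyl member would have the lower barrier holds: the barrier in electronic energy at B3LYP-D3/TZVP in the gas phase (above the reactant as the data set optimised it on its own) for the hydrogen member, 40.4 kcal/mol, is higher than that for the methyl member, 33.6 kcal/mol. From one member to the other, the barrier in electronic energy at B3LYP-D3/TZVP in the gas phase (above the reactant as the data set optimised it on its own) of the methyl member lies 6.8 kcal/mol below that of the hydrogen member. As to the size of the gap, the blind forecast of 1.0 kcal/mol for the gap by which the methyl member would lie below the other, both barriers taken in electronic energy at B3LYP-D3/TZVP in the gas phase (above the reactant as the data set optimised it on its own), came out 5.8 kcal/mol too small.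

Now the two saddle points, where the reacting atoms form a ring of four atoms in both members. A word on the measure: the bond orders are of Wiberg's kind, in the IAO basis, at B3LYP-D3(BJ)/def2-SVP on the data set's geometries. The bond next to the varied group that is new is C2-N9, and the share of its change in bond order that C2-N9 has made at the transition state of the hydrogen member, 47%, and that at the transition state of the methyl member, 46%, are about the same. On the position of the saddle point, the transition state is central in both members. What remains is the product side of each step: the reaction energy in electronic energy at B3LYP-D3/TZVP in the gas phase (between the molecules of the two sides, each as the data set optimised it on its own) for the hydrogen member, 27.7 kcal/mol, is higher than that for the methyl member, 19.0 kcal/mol.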